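`O=[N+]([O-])c1cccc([C@H:3]([O:9][CH:1]=[CH2:4])[CH:8]=[CH2:2])c1`

Could you walk me through which bonds change in this step, and how high the barrier is?

The ring in which the bonds change has six atoms, C4, C1, O9, C3, C8 and C2, and here is the step as drawn: `O=[N+]([O-])c1cccc([C@H:3]([O:9][CH:1]=[CH2:4])[CH:8]=[CH2:2])c1>>O=[N+]([O-])c1cccc(/[CH:3]=[CH:8]/[CH2:2][CH2:4][CH:1]=[O:9])c1`.

As drawn, from left to right, this step is a Claisen-type [3,3]-sigmatropic rearrangement of an allyl vinyl or allyl aryl ether, sulfide or amine.

Read the left side along that chain of atoms. C4 is a methylene end, double-bonded to C1. C1 is joined to O9, O9 to C3 and C3 to C8, and C8 is double-bonded to C2, the other methylene end. So the chain has two ends, C4 and C2, that share no bond in the reactant. C3 also carries a benzene ring, and that ring bears a nitro group in the meta position. The benzene ring and the nitro group appear on both sides of the arrow. C3 is a stereocentre on the left and a plain alkene carbon on the right.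

Now the right side. C4-C2 forms and O9-C3 breaks. C1-O9 rises to a double bond, so C1 becomes an aldehyde carbon. C3-C8 rises to a double bond, drawn trans. C4-C1 drops to a single bond. C8-C2 drops to a single bond.

The calculation lets us follow these bonds along the path. Before any number, a word on what the numbers are: unless something else is named, barriers are counted from the minimum at the reactant end of the path and given in electronic energy, in the gas phase, at B3LYP-D3(BJ)/def2-SVP. Also, the charges are IAO charges and the bond orders are of Wiberg's kind, in the IAO basis.

Keep your eye on the pair C4-C2 and O9-C3: the point at 3% of the stretch of the path in which the bonds change has an electronic energy at B3LYP-D3(BJ)/def2-SVP in the gas phase of 15.5 kcal/mol above the minimum at the reactant end of the path, with 2.93 Å for C4-C2 (bond order 0.02), 1.50 Å for O9-C3 (0.85).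

Do these two bonds change together, or one after the other? Along the path C4-C2 lags behind O9-C3. O9-C3 reaches half of its change at 32% of the stretch of the path in which the bonds change, while C4-C2 reaches half of its change at 63% of that stretch. The path runs in one stage.

Where does the transition state lie? The transition state is reached at 40% of the stretch of the path in which the bonds change. At that saddle point the six ring atoms lie roughly as in the boat form of cyclohexane.

How high does the energy stand there? The climb comes out as a 26.6 kcal/mol barrier at B3LYP-D3(BJ)/def2-SVP in the gas phase, in electronic energy, above the minimum at the reactant end of the path. Beside it stands a 34.3 kcal/mol barrier at ωB97M-V/def2-TZVP//B3LYP-D3(BJ)/def2-SVP in the gas phase, in electronic energy, above the minimum at the reactant end of the path.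

And how far have the two bonds changed at this saddle point? The two forming and breaking bonds have made 41% of their change in bond order at the transition state, on average: by that measure (under 40% early, over 60% late) it is central; where it lies on the way, in per cent of the stretch, is another measure.

For the bonds themselves, return to C4-C2 and O9-C3: the point at 40% of the stretch of the path in which the bonds change has an electronic energy at B3LYP-D3(BJ)/def2-SVP in the gas phase of 26.6 kcal/mol above the minimum at the reactant end of the path, with 2.60 Å for C4-C2 (bond order 0.21), 2.01 Å for O9-C3 (0.36).

The path goes on beyond the point at 40% of that stretch: the energy there is still 48.0 kcal/mol above the minimum at the product end of the path. For this step, the calculation finds a -21.4 kcal/mol reaction energy at B3LYP-D3(BJ)/def2-SVP in the gas phase, in electronic energy, between the minima at the two ends of the path.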